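Question: for the step `[H]/[N:5]=[CH:8]/C(=O)C[CH:3](C)[NH2:9]>>[H]/[N:9]=[C:3](\C)CC(=O)[CH2:8][NH2:5]`, how high is the barrier, how long are the two breaking bonds at the saddle point, and where between the two sides does the saddle point stand?

The forecaster could see the drawn structures of reactant and product, the list of changing bonds, and the level and medium of the calculation. It could see no number of the calculation: no length, no bond order, no energy.

The drawn structures say this. In the reactant `[H]/[N:5]=[CH:8]/C(=O)C[CH:3](C)[NH2:9]`, C3 carries a methyl group, the hydrogen H3 and the amine nitrogen N9, which bears H9. On the other side of the ketone stands the imine, with C8 doubly bonded to N5. In the product `[H]/[N:9]=[C:3](\C)CC(=O)[CH2:8][NH2:5]`, the former H3 sits on C8 and the former H9 on N5. C8-H3 forms and N5-H9 forms, while C3-H3 breaks and N9-H9 breaks. C3-N9 rises to a double bond, and C8-N5 drops to a single bond. The reacting atoms C3, H3, C8, N5, H9 and N9 make a ring of six atoms at the transition state.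

The forecaster pictured a double hydrogen transfer inside one molecule, with H3 as a hydride-like hydrogen and H9 as a proton. It reasoned that handing a hydrogen from one carbon to another is intrinsically costly, and that the medium would give no help. The forecaster thought that the methyl group and the amine nitrogen beside C3 would support positive character there, and that the carbonyl group beside C8 would help that carbon to accept the hydrogen. A high barrier was therefore expected, though these helpers should keep it from being higher. The forecaster judged the two sides to be nearly balanced in energy, since the lost conjugation should cancel against the more substituted imine. The forecaster argued that one bond from carbon to hydrogen and one from nitrogen to hydrogen are exchanged for their counterparts, so the transition state should be central. For the lengths, the forecaster assumed that C3-H3 would be the heavier bond to break and would be stretched moderately. The proton transfer was thought to be easier and slightly ahead, so N9-H9 should be clearly stretched as well.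

Bond orders (Wiberg, IAO basis) and IAO charges are ours, at B3LYP-D3(BJ)/def2-SVP on the geometries of the RGD1 data set. The saddle point and the energies are that set's own: electronic energies at B3LYP-D3/TZVP in the gas phase, each side as the set optimised it. The set assigned the saddle point to this reaction with a trained classifier, and it reports no path followed from it at a DFT level.

At the saddle point the calculation gives 1.29 Å for C8-H3 and 1.59 Å for N5-H9 and 1.62 Å for C3-H3 and 1.10 Å for N9-H9 at the transition state. On how far the two breaking bonds have changed: C3-H3 stands at 68% of its change in bond order, and N9-H9 stands at 24% of its change in bond order. For the two forming bonds, C8-H3 stands at 63% of its change in bond order, and N5-H9 stands at 22% of its change in bond order. The guess that the proton transfer would be slightly ahead does not hold: it lags behind the transfer of H3. On the two bonds to H3: at the transition state, C3-H3 and C8-H3 are about equally far along. On the two bonds to H9: N9-H9 and N5-H9 are about equally far along at the transition state. Across all four, the four forming and breaking bonds have made 44% of their change in bond order on average at the transition state. The two carbon-nitrogen bonds of the ring show a bond order of 1.35 for C3-N9 and a bond order of 1.36 for C8-N5. The charges on the two hydrogens are 0.05 e on H3 and 0.25 e on H9.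

For the energies the calculation gives a barrier of 43.7 kcal/mol above the reactant. The step itself has a reaction energy of -6.4 kcal/mol. At this level, that is further downhill than the near balance that the forecaster expected. The way back has a reverse barrier of 50.0 kcal/mol above the product.

Now the verdicts, item by item. On the barrier: the blind forecast of 45.0 kcal/mol for the barrier came out 1.3 kcal/mol too high, which counts as a hit. On the place of the saddle point between the two sides: the blind forecast that the transition state would be central holds: the transition state is central. On the bond from carbon to hydrogen: the blind forecast of 1.35 Å for C3-H3 at the transition state came out 0.27 Å too short. On the bond from nitrogen to hydrogen: the forecast of 1.25 Å for N9-H9 came out 0.15 Å too long, which counts as a hit.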